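The ring to keep in view is the one the six reacting atoms form at the saddle point of `C[C:5](=[CH2:8])/[CH:1]=[CH:4]/C.CCOC(=O)[C:3]#[CH:2]>>CCOC(=O)[C:3]1=[CH:2][CH2:8][C:5](C)=[CH:1][C@H:4]1C`: C8, C5, C1, C4, C3 and C2. Note to self: go round it atom by atom before touching any energy. On the left, C8 is the methylene end of the first molecule, joined by a double bond to C5, which carries a methyl group; C5 is singly bonded to C1, and C1 is doubly bonded to C4, which carries the other methyl group. In the second molecule C2 and C3 share the triple bond, C2 bears a hydrogen and C3 bears the ester group. Two bonds form, C8-C2 and C4-C3. On the right, C5-C1 rises to a double bond, C8-C5 drops to a single bond and C1-C4 drops to a single bond, while C2-C3 is drawn double. The drawn product is a six-membered ring with the ester group on C3 and a methyl group on each of C5 and C4. As drawn, from left to right, this step is a Diels-Alder reaction with an alkyne as the dienophile. Turning an acyl group about its bond to the alkyne carbon can give more than one saddle point, and only one of them is given here, so its barrier is not shown to be the lowest; in a check of twelve reactions of ester and ketone alkynes (b3lyp-d3bj with def2-svp, three starts each, one group turned) two or three were found, the next about as high as the lowest on ten.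

The saddle point and the minima on both sides were optimised at B3LYP-D3(BJ)/def2-SVP in the gas phase, and every other level here is a single point on those structures. That leaves some open questions for this saddle point. How high is the barrier at the geometry's own level? What does changing to B3LYP/6-31G(d) do to that number, and what does M06-2X/6-31G(d) do to it? And what is the reaction energy at each of the three levels?

Convention for these notes: unless the sentence names something else, read every energy as electronic energy at B3LYP-D3(BJ)/def2-SVP in the gas phase and every barrier as measured from the separated molecules.

Shifts now, ahead of the barriers themselves, one level at a time. For the first single-point level, from B3LYP-D3(BJ)/def2-SVP to B3LYP/6-31G(d)//B3LYP-D3(BJ)/def2-SVP the barrier, counted from the separated molecules, rises by 7.8 kcal/mol; both barriers are in electronic energy in the gas phase. For the second, from B3LYP-D3(BJ)/def2-SVP to M06-2X/6-31G(d)//B3LYP-D3(BJ)/def2-SVP the barrier, counted from the separated molecules, rises by 4.1 kcal/mol; both barriers are in electronic energy in the gas phase.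

Now the barriers themselves, with the geometry's own level at the head of the list. On the geometries optimised at B3LYP-D3(BJ)/def2-SVP, the saddle point's and those of the minima on both sides, the barrier in electronic energy above the separated molecules in the gas phase comes to 10.2 kcal/mol at B3LYP-D3(BJ)/def2-SVP, 18.0 kcal/mol at B3LYP/6-31G(d) and 14.3 kcal/mol at M06-2X/6-31G(d).

The reaction energies get their own paragraph, in the order used for the barriers. The list opens with a reaction energy of -72.0 kcal/mol between the separate, relaxed molecules of the two sides, in electronic energy at B3LYP-D3(BJ)/def2-SVP in the gas phase. Next comes a reaction energy of -64.1 kcal/mol between the separate, relaxed molecules of the two sides, in electronic energy at B3LYP/6-31G(d)//B3LYP-D3(BJ)/def2-SVP in the gas phase. It closes with a reaction energy of -74.4 kcal/mol between the separate, relaxed molecules of the two sides, in electronic energy at M06-2X/6-31G(d)//B3LYP-D3(BJ)/def2-SVP in the gas phase. Outside that comparison, for steps of this kind the more reliable ωB97M-V/def2-TZVP puts the reaction energy about 3 kcal/mol higher than M06-2X/6-31G(d) does, which would make it about -71 kcal/mol for this step. ωB97M-V/def2-TZVP also gives this step a barrier of 17.8 kcal/mol.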